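Which bonds have to change in `C[Si:3](C)(C)[CH2:8][C:6](C1CC1)=[O:2]>>C[Si:3](C)(C)[O:2][C:6](C1CC1)=[CH2:8]`, and how high is the barrier?

The bond to be made is Si3-O2, and the bond to be broken is Si3-C8. As drawn, from left to right, this step is a 1,3-shift of a silyl group from carbon to oxygen.

Start with the reactant, which is a ketone. C6 carries a double bond to O2, a single bond to the methylene carbon C8, and a cyclopropyl group, a ring of three carbons. C8 bears two hydrogens and the silicon atom Si3, and Si3 bears three methyl groups. The silyl group therefore stands on the carbon next to the carbonyl carbon, and O2 is bonded to C6 alone. The chain that matters runs from Si3 through C8 and C6 to O2, with silicon at one end and oxygen at the other.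

Now go along that chain. Si3-C8 breaks and Si3-O2 forms. Between these two ends, C8-C6 rises to a double bond and C6-O2 drops to a single bond. Silicon has four neighbours on both sides of the arrow: the three methyl carbons and one further atom, C8 on the left and O2 on the right. The cyclopropyl ring stays on C6 and stays closed, and the methyl groups stay on Si3. Neither structure carries a formal charge, and the two are isomers.

What is new in the product is a silyl enol ether: O2 now bears Si3 and C6, and C8 is a terminal methylene, doubly bonded to C6.

Barriers from the reactant at its lowest located minimum, in electronic energy, in the gas phase, on geometries optimised at B3LYP-D3(BJ)/def2-SVP. 33.8 kcal/mol at B3LYP/def2-SVP, 34.1 kcal/mol at B3LYP-D3(BJ)/def2-SVP: this step's barrier moves by +0.3 kcal/mol between the two. Over 118 steps of the class, computed alike, that change has a median of +1.0 kcal/mol; its middle eight tenths run from -0.1 kcal/mol to +1.7 kcal/mol: this step lies inside that span. A next step of this class computed alike: its barrier at B3LYP/def2-SVP plus the class's median, give or take 1.1 kcal/mol, is what to expect at B3LYP-D3(BJ)/def2-SVP: it held in eight of ten or more of these steps. On this step itself 33.8 kcal/mol with the median added gives 34.8 kcal/mol, 0.7 kcal/mol from the 34.1 kcal/mol at B3LYP-D3(BJ)/def2-SVP: within that allowance; without the median added the miss is 0.3 kcal/mol; this step is one of the 118 steps counted.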